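`CCOc1cccc([C:2]#[N+:9][S-:3])c1.[CH:7]#[CH:1]`

C2 of the nitrile sulfide `CCOc1cccc([C:2]#[N+:9][S-:3])c1` carries a benzene ring with an ethoxy group meta to it. N9 stands between C2 and S3, and S3 ends the chain, with a formal negative charge against the formal positive charge on N9. In the partner `[CH:7]#[CH:1]`, C7 and C1 each carry one hydrogen, and only the labels tell them apart.

What does the whole reaction look like? As drawn, it is `CCOc1cccc([C:2]#[N+:9][S-:3])c1.[CH:7]#[CH:1]>>CCOc1cccc(-[c:2]2[n:9][s:3][cH:1][cH:7]2)c1`.

The step drawn here, read from left to right, is a 1,3-dipolar cycloaddition of a nitrile sulfide to an alkyne.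

What stands on the product side? A single molecule, `CCOc1cccc(-[c:2]2[n:9][s:3][cH:1][cH:7]2)c1`, whose five-membered ring runs C2, N9, S3, C1, C7 and back to C2: three carbons, one nitrogen and one sulfur.

Which bonds are new? Two bonds form: C2-C7 joins the nitrile sulfide's carbon to one alkyne carbon, and S3-C1 joins its sulfur to the other. No bond breaks.

What becomes of the two triple bonds? C2-N9 and C7-C1 are drawn triple on the left and stand as ring bonds on the right, where no triple bond is drawn. The formal charges on N9 and S3 are absent from the product as drawn.

One set of geometries, optimised at B3LYP-D3(BJ)/def2-SVP, serves both levels; electronic energies in the gas phase are used throughout; a reaction energy is the difference between the separate, relaxed molecules of the two sides.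

At M06-2X/def2-TZVP this step's reaction energy is -82.2 kcal/mol; at ωB97M-V/def2-TZVP it is -88.2 kcal/mol, a shift of -6.0 kcal/mol.

In this class, with 396 steps counted, the same change of level shifts the reaction energy by -6.8 kcal/mol in the median, by -7.8 kcal/mol to -5.9 kcal/mol in eight of ten; this step is among those counted and lies inside that span.

As to a further step of the class, the reaction energy at ωB97M-V/def2-TZVP is estimated as the one at M06-2X/def2-TZVP less 6.8 kcal/mol, with a margin of 1.0 kcal/mol, that span's farthest reach from its median; that margin is on the change of level alone.

Applied to this step, the rule turns -82.2 kcal/mol into -89.0 kcal/mol (less 6.8 kcal/mol), against -88.2 kcal/mol at ωB97M-V/def2-TZVP, 0.8 kcal/mol away, inside the margin.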